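`C[C:6](C)([C:5]#[CH:7])[O:3][S@:2](=O)C1CC1`

The bonds at issue are C7-S2, which has to be made, and C6-O3, which has to be broken, in the reaction `C[C:6](C)([C:5]#[CH:7])[O:3][S@:2](=O)C1CC1>>C[C:6](C)=[C:5]=[CH:7][S@@:2](=O)(C1CC1)=[O:3]`. The step drawn here, read from left to right, is a [2,3] rearrangement of a propargyl sulfinate to an allenyl sulfone.

On the left stands the sulfinate ester `[CH:7]#[C:5][C:6](C)(C)[O:3][S@:2](=O)C1CC1`. Its C6 carries two methyl groups, O3 and an ethynyl group attached through C5; the terminal alkyne carbon C7 carries one hydrogen. O3 links C6 to S2, and S2 also carries a second oxygen, drawn double, and a cyclopropyl ring of three carbons. On the right stands the sulfone `C[C:6](C)=[C:5]=[CH:7][S:2](=O)(=[O:3])C1CC1`, in which S2 is bonded to C7, to the cyclopropyl ring and to two oxygens, O3 among them, both drawn double. The carbons C6, C5 and C7 here form an allene: C6 carries the two methyl groups, C7 carries S2 and one hydrogen, and C5 stands between them with two double bonds. C5-C6, drawn single in the reactant, rises to a double bond. O3-S2 rises to a double bond as well. C7-C5 is a triple bond on the left and a double bond on the right.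

All energies are electronic energies in the gas phase; one set of geometries, optimised at B3LYP-D3(BJ)/def2-SVP, serves both levels; a reaction energy is the difference between the reactant and the product, each at its lowest located minimum. At B3LYP-D3(BJ)/def2-SVP this step's reaction energy is -1.2 kcal/mol; at B3LYP-D3(BJ)/def2-TZVP it is -17.3 kcal/mol, a shift of -16.1 kcal/mol. Among the 78 steps counted for this class, the median shift is -14.3 kcal/mol and eight of ten fall between -15.3 kcal/mol and -13.1 kcal/mol; this step is among those counted and lies under that span. For a further step of this class, take 14.3 kcal/mol off its reaction energy at B3LYP-D3(BJ)/def2-SVP to estimate the one at B3LYP-D3(BJ)/def2-TZVP, usually to within 1.2 kcal/mol, as far as that span reaches from the median; the margin tells how well the one level can stand in for the other in this class, not how accurate either is. On this step: -1.2 kcal/mol less 14.3 kcal/mol gives -15.5 kcal/mol; the calculation at B3LYP-D3(BJ)/def2-TZVP has -17.3 kcal/mol; 1.8 kcal/mol apart, outside the margin.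

How often such an estimate holds was counted on some computed cases of the class; for further cases it may hold less often.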